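The question is how the step `N#CC[N:7]=[N+:8]=[N-:3].COC(=O)O[CH:5]=[C:2](C)C>>COC(=O)O[C@H:5]1[N:3]=[N:8][N:7](CC#N)[C:2]1(C)C` runs from its reactant end to its product end: where its transition state lies, how high its barrier stands and what its reaction energy is.

As drawn, from left to right, this step is a 1,3-dipolar cycloaddition of an azide to an alkene.

The answer starts at the reactant end, with two separate molecules. The azide `N#CC[N:7]=[N+:8]=[N-:3]` is a chain of three nitrogen atoms, N7, N8 and N3, with a formal plus charge on N8 and a formal minus charge on N3. N7 carries a methylene group, and that methylene group carries the cyano group. The alkene `COC(=O)O[CH:5]=[C:2](C)C` has its double bond between C5 and C2. C5 bears one hydrogen and the oxygen of the methyl carbonate group, while C2 bears two methyl groups. At this end of the path, N7 has no bond to C2 and N3 has no bond to C5.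

Setting the product `COC(=O)O[C@H:5]1[N:3]=[N:8][N:7](CC#N)[C:2]1(C)C` beside these two structures shows which bonds must change. Two bonds form: N7-C2 and N3-C5. Each end of the nitrogen chain is joined to one end of the alkene double bond, so N7, N8, N3, C5 and C2 make up a ring of five atoms. C2-C5 drops to a single bond, and N7-N8 drops to a single bond. The methyl carbonate group stands on C5, the two methyl groups stay on C2, and the methylene group with its cyano group stays on N7. What the drawings leave open is the place of the transition state on the path and the height of the barrier.

The setting, unless another is named: electronic energy, B3LYP-D3(BJ)/def2-SVP, the gas phase, with a barrier measured from the complex of the two partners. The bond orders are of Wiberg's kind, in the IAO basis and the charges are IAO charges.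

The pairs to look at along the path are N7 with C2 and N3 with C5. 24% of the way along the stretch of the path in which the bonds change, the electronic energy at B3LYP-D3(BJ)/def2-SVP in the gas phase lies 19.8 kcal/mol above the complex of the two partners; N7-C2 measures 2.34 Å (bond order 0.15), N3-C5 measures 2.30 Å (0.19).

Where does the transition state lie? The transition state is reached at 40% of the stretch of the path in which the bonds change. How far have the bond changes come there? Judged by how far the bond changes have come at the transition state, 33% on average (under 40% early, over 60% late), the transition state is early; the per cent of the stretch says where it lies on the way, which is another measure. How high is the barrier at that saddle point? The calculation finds a barrier that comes to 21.7 kcal/mol above the complex of the two partners, in electronic energy at B3LYP-D3(BJ)/def2-SVP in the gas phase. Beside it stands a barrier that comes to 26.4 kcal/mol above the complex of the two partners, in electronic energy at ωB97M-V/def2-TZVP//B3LYP-D3(BJ)/def2-SVP in the gas phase. The path runs in one stage.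

Now look again at the two new bonds, N7-C2 and N3-C5. 97% of the way along the stretch of the path in which the bonds change, the electronic energy at B3LYP-D3(BJ)/def2-SVP in the gas phase lies 11.7 kcal/mol below the complex of the two partners; N7-C2 measures 1.65 Å (bond order 0.84), N3-C5 measures 1.54 Å (0.94).

The point at 97% of that stretch is not the path's end: its energy stands 10.1 kcal/mol above the minimum at the product end of the path. The calculation gives a -21.8 kcal/mol reaction energy between the minima at the two ends of the path, in electronic energy at B3LYP-D3(BJ)/def2-SVP in the gas phase.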